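Which bonds have to be made and which broken in `C=C/[CH:6]=[N+:7](/C)[CH2-:3].CS[C:5]#[C:4]C>>C=C[C@@H:6]1[N:7](C)[CH2:3][C:4](C)=[C:5]1SC`?

As drawn, from left to right, this step is a 1,3-dipolar cycloaddition of an azomethine ylide to an alkyne.

C6-C5 and C3-C4 are the two bonds that form, and no atom leaves its partner. C6-N7 drops to a single bond, and C5-C4 drops to a double bond. On the left stand two molecules. The ylide is a chain of three heavy atoms, C6, N7 and C3. C6 carries a hydrogen and a vinyl group and is double-bonded to N7; N7 carries a methyl group and the formal positive charge; C3 is a methylene end with the formal negative charge. The alkyne has C5 and C4 joined by a triple bond, with a methylthio group on C5 and a methyl group on C4. On the right stands one neutral molecule, built on a ring of five atoms: N7, C3, C4, C5 and C6. N7 and C3 carry no formal charge in the ring. C6 has four different neighbours in the product, and the product is drawn as one configuration at that carbon.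

The energies are electronic, in the gas phase; each reaction energy is taken between the separate, relaxed molecules of the two sides; only the level of the energy changes: the geometries are those of B3LYP-D3(BJ)/def2-SVP.

From B3LYP-D3(BJ)/def2-SVP to ωB97M-V/def2-TZVP this step's reaction energy goes from -77.7 kcal/mol to -82.6 kcal/mol; the shift is -4.9 kcal/mol.

Among the 482 steps counted for this class, the same change of level shifts the reaction energy by -3.8 kcal/mol in the median, by -5.5 kcal/mol to -1.4 kcal/mol in eight of ten; this step is among those counted and lies inside that span.

For a further step of this class, the estimate of the reaction energy at ωB97M-V/def2-TZVP is the value at B3LYP-D3(BJ)/def2-SVP less 3.8 kcal/mol, allowing 2.4 kcal/mol (how far the span above reaches from its median); what the margin covers is the shift's spread among the counted steps, not the error of either level.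

This step by the rule: -77.7 kcal/mol less 3.8 kcal/mol comes to -81.5 kcal/mol, against -82.6 kcal/mol at ωB97M-V/def2-TZVP, a gap of 1.1 kcal/mol, inside the margin.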